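Notes on one step, with the groups on the reacting atoms taken from the drawing: `C[O:1][C:3](C)(C)[C@@H:9](N)[C@@H:2](C)O>>C[O:1][C@@H:9](N)[C:3](C)(C)[C@@H:2](C)O`. O1 is a methoxy oxygen on C3, and C3 also carries two methyl groups. Its neighbour C9 carries the amino group and one hydrogen. The next carbon along, C2, carries a hydroxyl group, a methyl group and one hydrogen. The bonds that change in this step: a carbon-carbon bond forms, a carbon-oxygen bond forms, a carbon-carbon bond breaks and a carbon-oxygen bond breaks; the members of its class, steps that start from one molecule, drawn from two public data sets and recomputed here, share this pattern. In the steps of one class the same bonds change and the same ones share an atom; the members have at most 10 non-hydrogen atoms.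

The reactant is one open chain, a tertiary methyl ether and a secondary alcohol with the amine carbon between them. It has ten non-hydrogen atoms, seven carbons, one nitrogen and two oxygens, with no ring and no formal charge as drawn. C9 and C2 are stereocentres as drawn; C3, with its two methyl groups, is none. Four bonds change among four atoms, and each of those atoms stands in two of the four. C9-C2 breaks and C3-O1 breaks. C3-C2 forms and C9-O1 forms. All four changes belong to the same step, and at the saddle point O1, C3, C2 and C9 form a ring of four atoms. In the product C3 is an all-carbon centre, bearing its two methyl groups, C9 and C2. C9 now bears nitrogen and oxygen on one carbon, the amino group and the methoxy group, beside its hydrogen. The alcohol carbon C2 is now bound to C3.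

Measured from the minimum at the reactant end of the path, the two barriers share one level, B3LYP-D3(BJ)/def2-SVP, which also gave geometries and harmonic frequencies; the gas counts as ideal, 1 atm, 298.15 K; in this class one molecule passes through the saddle point. Zero-point energy, thermal enthalpy and entropy all change on the way up; the first two changes, and minus the temperature times the third, make the electronic barrier a free energy of activation. -6.4 kcal/mol: that is the correction of this step, whose barrier is 82.5 kcal/mol in electronic energy and 76.1 kcal/mol in free energy. 92 steps counted for the class: a median correction of -4.9 kcal/mol, four in five between -6.5 kcal/mol and -2.4 kcal/mol; this step's correction lies inside that range. With only the electronic barrier of a further step in hand: take off 4.9 kcal/mol, keep 2.5 kcal/mol as margin; at least four of five counted steps lay inside. Here: 77.6 kcal/mol with the median correction, 76.1 kcal/mol by the calculation: 1.5 kcal/mol apart, inside the margin. On the same geometries the more reliable ωB97M-V/def2-TZVP gives this step an electronic barrier of 91.6 kcal/mol.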